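The forecaster saw only the two drawn structures, the list of bonds that change, the method and the medium. It saw no energy, no distance and no bond order from the calculation. The reactant `[CH2:6]=[CH:1][CH2:3][N+:9](C)(C)[CH-:5][C:4](=O)N(C)C` is an ylide as drawn: the carbanion carbon C5 carries a formal negative charge and sits between the amide carbonyl carbon C4 and the quaternary nitrogen N9, which carries the formal positive charge. N9 also bears two methyl groups and the allyl chain, attached through the methylene carbon C3, which continues to C1 and then to the terminal alkene carbon C6. In the product `[CH2:3]=[CH:1][CH2:6][C@@H:5]([C:4](=O)N(C)C)[N:9](C)C` both formal charges are gone. The bond C6-C5 forms, and C3-N9 breaks. In the drawings the double bond moves from one side of C1 to the other, and C5 becomes a stereocentre that bears the neutral dimethylamino group, the dimethylamide group and the new allyl chain.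

From these drawings the forecaster pictured a single cyclic reorganisation of electrons through C5, N9, C3, C1 and C6. The forecaster reasoned that the disappearance of both charges in one event should make the step strongly exothermic. It reasoned that this release and an easily reached cyclic arrangement should keep the barrier down. The forecaster argued that the amide next to C5 would steady the ylide, so that the barrier should be lifted above that of an ylide lacking such a group. For the geometry, the forecaster thought that a carbanion spread into the amide would attack softly, so that the forming bond should still be long at the saddle point. It reasoned that a bond from carbon to a quaternary nitrogen would be long and weak from the start, so that it should stretch readily. The forecaster judged that the forming bond alone would speak for an early saddle point, but that the stretched breaking bond should offset this. The forecaster concluded that the transition state would be central.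

The geometry comes first. In the optimised ylide the bond to be broken starts with C3-N9 measuring 1.57 Å at the reactant end of the path, and the saddle point has C3-N9 measuring 1.99 Å at the transition state. For this breaking bond, the forecast of 2.15 Å for C3-N9 was 0.16 Å too long. The other end of the allyl chain is located with C6-C5 measuring 2.90 Å, against C6-C5 measuring 1.55 Å at the product end of the path. The blind forecast of 2.30 Å for C6-C5 at the transition state was 0.60 Å too short.

How far each bond has come is a question for the bond orders; the bond orders are of Wiberg's kind, in the IAO basis and the charges are IAO charges, at B3LYP-D3(BJ)/def2-SVP. The saddle point carries a bond order of 0.47 for C3-N9 at the transition state and a bond order of 0.14 for C6-C5. Expressed as progress, C3-N9 stands at 45% of its change in bond order, while C6-C5 stands at 13% of its change in bond order. Inside the allyl chain the calculation finds a bond order of 1.26 for C1-C3 and a bond order of 1.72 for C6-C1. The carbanion carbon goes from a charge of -0.43 e on C5 at the reactant end of the path to a charge of -0.29 e on C5 at the transition state. For the two bonds as a pair, on average the two forming and breaking bonds stand at 29% of their change in bond order. On the location of the saddle point along the path, the blind forecast that the transition state would be central does not hold: the transition state is early.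

The energies remain, and their convention is this: barriers are counted from the minimum at the reactant end of the path; unless something else is named they are given in electronic energy, in the gas phase, at B3LYP-D3(BJ)/def2-TZVP//B3LYP-D3(BJ)/def2-SVP. The step as a whole has a -33.2 kcal/mol reaction energy in electronic energy between the minima at the two ends of the path at B3LYP-D3(BJ)/def2-TZVP//B3LYP-D3(BJ)/def2-SVP in the gas phase. The climb to the saddle point is a barrier in electronic energy above the minimum at the reactant end of the path at B3LYP-D3(BJ)/def2-TZVP//B3LYP-D3(BJ)/def2-SVP in the gas phase that comes to 4.8 kcal/mol. As to its height, the blind forecast of 17.0 kcal/mol for the barrier in electronic energy above the minimum at the reactant end of the path at B3LYP-D3(BJ)/def2-TZVP//B3LYP-D3(BJ)/def2-SVP in the gas phase was 12.2 kcal/mol too high.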